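Which bonds change in the step below, and where does its computed barrier stand within its class? In `C/[N+:7]([CH2-:3])=[CH:8]\[C:6](C)=O.C[C:2]#[CH:4]>>C[N:7]1[CH2:3][C:2](C)=[CH:4][C@@H:8]1[C:6](C)=O`, an acetyl group sits on C8 and a methyl group on N7 of the ylide, and a methyl group sits on C2 of the alkyne. The step drawn here, read from left to right, is a 1,3-dipolar cycloaddition of an azomethine ylide to an alkyne. The ylide carries a formal positive charge on N7 and a formal negative charge on its methylene end, C3, and a double bond joins N7 to C8. C8 bears one hydrogen beside the acetyl group, whose carbonyl carbon is C6. The alkyne ends in C4, which bears a hydrogen, and C2 is its inner carbon. Two bonds form: C8-C4 joins the acetyl-bearing carbon of the ylide to the hydrogen-bearing end of the alkyne, and C3-C2 joins the methylene end to the methyl-bearing carbon. C4-C2, a triple bond in the alkyne, is a double bond in the product. The carbon-nitrogen double bond of the ylide is a single bond in the product, and both formal charges are gone. The product, `C[N:7]1[CH2:3][C:2](C)=[CH:4][C@@H:8]1[C:6](C)=O`, is a neutral five-membered ring with one nitrogen, and C8 in it is a stereocentre, drawn with one configuration. The geometries are those optimised in the gas phase, and a solvent model enters by single-point energies on them; the zero of every barrier is the separated molecules; barriers are told in electronic energy, at B3LYP-D3(BJ)/def2-SVP. This step's barrier stands at 4.2 kcal/mol in the gas phase and at 5.7 kcal/mol in a conductor-like polarizable continuum model of toluene, a shift of +1.5 kcal/mol with the change of medium. Across the 142 steps counted in this class, the shift of the barrier has +1.4 kcal/mol as its median and +1.0 kcal/mol to +1.7 kcal/mol as the span of eight in ten; this step, itself counted, lies within that span. Should a further step of the class come up, the class's rule gives that step's barrier in the conductor-like model of toluene as the one in the gas phase plus 1.4 kcal/mol; the margin that goes with the estimate is 0.4 kcal/mol (so far does the span reach from its median); the margin is as wide as the shift scatters in the class and says nothing of a model's accuracy. Carried out on this step, the rule gives 4.2 kcal/mol plus 1.4 kcal/mol, that is 5.6 kcal/mol; the barrier computed in the conductor-like model of toluene is 5.7 kcal/mol, so that 0.1 kcal/mol lies between the two, inside the margin; with nothing added the gap would be 1.5 kcal/mol.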